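I look at the drawing before anything else: `Clc1ccc([N:1]=[N+:4]=[N-:2])cc1.C/[CH:9]=[CH:8]/OC(F)(F)F>>C[C@H:9]1[N:1](c2ccc(Cl)cc2)[N:4]=[N:2][C@@H:8]1OC(F)(F)F`. On the left stands an azide with three nitrogens in a row. N1 carries the para-chlorophenyl ring. N4 in the middle bears a formal plus charge, and N2 at the end bears a formal minus charge. The other partner is an alkene with a trans arrangement as drawn. C9 carries a methyl group and one hydrogen. C8 carries the oxygen of the trifluoromethoxy group and one hydrogen.

The step drawn here, read from left to right, is a 1,3-dipolar cycloaddition of an azide to an alkene.

Two bonds form: N1-C9 and N2-C8. C9-C8 and N1-N4 each drop to a single bond. The product is a five-membered ring with three nitrogens in a row. The aryl ring stays on N1, the methyl group stays on C9, and the trifluoromethoxy group stays on C8.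

That settles the drawing. Now I ask my questions. How high is the climb to the saddle point? From which starting point do I count it? How far does the number move when I change the method? How far does it move when I add a solvent? Where does the step end?

I fix the convention now: here the level is ωB97M-V/def2-TZVP//B3LYP-D3(BJ)/def2-SVP in the gas phase, energies are told in electronic energy and a barrier is measured from the separated molecules, save where something else is named. For the climb, the calculation gives a 23.4 kcal/mol barrier at ωB97M-V/def2-TZVP//B3LYP-D3(BJ)/def2-SVP in the gas phase, in electronic energy, above the separated molecules.

The two partners also form a complex, the minimum at the reactant end of the path. That is a second starting point. The same saddle point carries a 27.4 kcal/mol barrier at ωB97M-V/def2-TZVP//B3LYP-D3(BJ)/def2-SVP in the gas phase, in electronic energy, above the complex of the two partners.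

I can also set the two starting points side by side at the level of the geometry. Counted from the complex of the two partners the barrier in electronic energy at B3LYP-D3(BJ)/def2-SVP in the gas phase is 5.6 kcal/mol higher than counted from the separated molecules. One caution: in a basis of this size each partner borrows the other's basis functions once the two are close, which lowers the complex and the transition state by a few kcal/mol against the separated molecules (basis-set superposition).

Now I return to the separated molecules as my zero. I keep the geometries and change the method alone. Side by side, the barrier in electronic energy above the separated molecules in the gas phase, always with the saddle point and the minima on both sides as optimised at B3LYP-D3(BJ)/def2-SVP, comes to 16.5 kcal/mol at B3LYP-D3(BJ)/def2-SVP, 21.1 kcal/mol at B3LYP-D3(BJ)/def2-TZVP, 26.0 kcal/mol at M06-2X/def2-TZVP and 23.4 kcal/mol at ωB97M-V/def2-TZVP.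

I take the shifts one at a time. Set against B3LYP-D3(BJ)/def2-SVP, B3LYP-D3(BJ)/def2-TZVP//B3LYP-D3(BJ)/def2-SVP raises the barrier, counted from the separated molecules, by 4.6 kcal/mol; both barriers are in electronic energy in the gas phase. Then the other method: set against B3LYP-D3(BJ)/def2-SVP, M06-2X/def2-TZVP//B3LYP-D3(BJ)/def2-SVP raises the barrier, counted from the separated molecules, by 9.5 kcal/mol; both barriers are in electronic energy in the gas phase.

Last, the solvent. I start with one continuum model. Going from the gas phase to a conductor-like polarizable continuum model of acetonitrile at B3LYP-D3(BJ)/def2-SVP, in electronic energy, moves the barrier, counted from the separated molecules, by 0.4 kcal/mol: the two values count as about the same. Then the second model of the same solvent: going from the gas phase to the SMD (solvation model based on density) continuum model of acetonitrile at B3LYP-D3(BJ)/def2-SVP, in electronic energy, lowers the barrier, counted from the separated molecules, by 1.1 kcal/mol.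

Now the second solvent. Going from the gas phase to a conductor-like polarizable continuum model of toluene at B3LYP-D3(BJ)/def2-SVP, in electronic energy, moves the barrier, counted from the separated molecules, by 0.3 kcal/mol: the two values count as about the same. Its second model comes next: going from the gas phase to the SMD (solvation model based on density) continuum model of toluene at B3LYP-D3(BJ)/def2-SVP, in electronic energy, moves the barrier, counted from the separated molecules, by 0.9 kcal/mol: the two values count as about the same.

That leaves the end of the step. The step shows a reaction energy of -20.7 kcal/mol at B3LYP-D3(BJ)/def2-SVP in the gas phase, in electronic energy, between the minima at the two ends of the path. The step also shows a reaction energy of -25.0 kcal/mol at ωB97M-V/def2-TZVP//B3LYP-D3(BJ)/def2-SVP in the gas phase, in electronic energy, between the minima at the two ends of the path.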